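On seeing `Cl/[CH:9]=[CH:8]/[CH:7]=[CH2:2].C[C:5](C=O)=[CH2:3]>>C[C@:5]1(C=O)[CH2:2][CH:7]=[CH:8][C@@H:9](Cl)[CH2:3]1`, the forecaster thought of the formyl group on C5 as a pull on the electrons of the C5-C3 double bond.

As drawn, from left to right, this step is a Diels-Alder reaction. Of the two molecules, partner A is `[CH2:2]=[CH:7]/[CH:8]=[CH:9]/Cl`, which bears C2, C7, C8 and C9, and partner B is `[CH2:3]=[C:5](C)C=O`, which bears C3 and C5.

Take the drawing atom by atom. Chlorine stands on C9, at one end of the four-carbon chain, and C2 at the other end is a bare methylene. C5 carries a methyl group and the formyl group, and C3 is a bare methylene too. Two bonds form, C2-C5 and C9-C3, and the product has a six-membered ring. C2-C7, C8-C9 and C5-C3 each drop to a single bond, while C7-C8 rises to a double bond. C5 ends up as a quaternary carbon.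

The forecaster reasoned that the pull of the formyl group should put the largest share of the accepting orbital on the bare end, C3. It reasoned that C3 should therefore bond most tightly. The forecaster expected the other bond to be the weaker one, since C2 would meet a carbon that is becoming quaternary with a poorer orbital match. It expected C9-C3 to be short at the saddle point and C2-C5 noticeably longer. The forecaster guessed one length for each.

The forecaster thought the chlorine on C9 would add cost while donating only a small amount. The forecaster argued that uniting two molecules should carry an entropic penalty. With those costs in mind the forecaster guessed one figure for the free-energy barrier. The forecaster judged that each forming bond should be short of completion yet substantially developed at the saddle point. It concluded that the transition state should be central.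

Now to the calculation, whose optimised saddle point has a single imaginary frequency of 447i cm-1. The bond at the bare methylene comes in with C9-C3 at 2.09 Å at the transition state, and the path closes with C9-C3 at 1.53 Å at the product end of the path. The blind forecast of 2.08 Å for C9-C3 at the transition state is 0.01 Å shorter than the calculated value and counts as a hit.

At the quaternary carbon the optimised structure has C2-C5 at 2.49 Å, and the same path ends with C2-C5 at 1.56 Å at the product end of the path. The blind forecast of 2.50 Å for C2-C5 at the transition state is 0.01 Å longer than the calculated value and counts as a hit.

What does it take to get there? Unless something else is named, an energy here is a free energy (harmonic, 1 M) at ωB97M-V/def2-TZVP on geometries from B3LYP-D3(BJ)/def2-SVP in the gas phase and a barrier is counted from the separated molecules. The price of admission starts with 19.0 kcal/mol of electronic energy to distort partner A into its transition-state shape at B3LYP-D3(BJ)/def2-SVP in the gas phase. Then there is 12.5 kcal/mol of electronic energy to distort partner B into its transition-state shape at B3LYP-D3(BJ)/def2-SVP in the gas phase. Set against those comes an electronic interaction energy of -17.9 kcal/mol between the two distorted partners at the transition state at B3LYP-D3(BJ)/def2-SVP in the gas phase.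

For the step as a whole the calculation has a reaction energy that comes to -26.3 kcal/mol between the separate, relaxed molecules of the two sides, in free energy (harmonic, 1 M) at ωB97M-V/def2-TZVP//B3LYP-D3(BJ)/def2-SVP in the gas phase. The first figure for the climb is a barrier of 13.5 kcal/mol above the separated molecules, in electronic energy at B3LYP-D3(BJ)/def2-SVP in the gas phase. The figure to judge the step by is a barrier of 33.8 kcal/mol above the separated molecules, in free energy (harmonic, 1 M) at ωB97M-V/def2-TZVP//B3LYP-D3(BJ)/def2-SVP in the gas phase. The blind forecast of 30.0 kcal/mol for the barrier in free energy (harmonic, 1 M) above the separated molecules at ωB97M-V/def2-TZVP//B3LYP-D3(BJ)/def2-SVP in the gas phase lies 3.8 kcal/mol under the calculated value.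

How far have the bonds come at the saddle point? Charges are IAO charges and bond orders are Wiberg bond orders in the IAO basis, at B3LYP-D3(BJ)/def2-SVP. The two forming bonds show a C9-C3 bond order of 0.45 at the transition state and a C2-C5 bond order of 0.23. The old frame of the chain carries a C2-C7 bond order of 1.56, a C7-C8 bond order of 1.37 and a C8-C9 bond order of 1.42, and the other molecule keeps a C5-C3 bond order of 1.42. Put as progress, C9-C3 stands at 44% of its change in bond order, and C2-C5 stands at 24% of its change in bond order. On average the two forming bonds stand at 34% of their change in bond order. The blind forecast that the transition state would be central does not hold: the saddle point is early.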